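Which bonds change in the step `C[C:3]#[N+:4][CH-:5]/[C:6](C)=[N:2]/c1ccc(C#N)cc1>>C[c:3]1[n:4][cH:5][c:6](C)[n:2]1-c1ccc(C#N)cc1`, and how high is its barrier?

The groups at the reacting atoms can be read off the drawing. A methyl group sits on C3 and another on C6, C5 carries a hydrogen and the formal negative charge, and N2 carries a phenyl ring with a cyano group para to N2. N4 bears the formal positive charge and has no substituent of its own; it stands between C3 and C5. The step drawn here, read from left to right, is a ring closure of a C-imidoyl nitrile ylide to an imidazole.

The reactant `C[C:3]#[N+:4][CH-:5]/[C:6](C)=[N:2]/c1ccc(C#N)cc1` is an open chain of five atoms in the order C3, N4, C5, C6, N2, with its two formal charges cancelling to a neutral molecule. C3 is drawn with a triple bond to N4, C5 with a single bond to C6, and C6 with a double bond to N2. The two ends of the chain, C3 and N2, are unbonded in the reactant.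

One bond forms in this step: the new bond C3-N2, between the two ends of the chain. Nothing is drawn as breaking. The other three bonds on the list keep their atoms and change their drawn order. C3-N4 goes from a triple to a double bond. C5-C6 rises to a double bond. C6-N2 drops to a single bond. C3 now has three neighbours: the methyl carbon, N4 and N2. The methyl groups, the hydrogen on C5 and the phenyl ring with its cyano group all stay on the atoms that carried them in the reactant.

What is new in the product `C[c:6]1[cH:5][n:4][c:3](C)[n:2]1-c1ccc(C#N)cc1` is a five-membered ring, closed by C3-N2, in which N2 bears the phenyl ring and no atom bears a formal charge.

B3LYP-D3(BJ)/def2-SVP for energies, geometries and harmonic frequencies alike, an ideal gas at 298.15 K and 1 atm; in this class one molecule passes through the saddle point, and barriers count from the reactant at its lowest located minimum. Added here are the changes in zero-point energy and thermal enthalpy and the entropy term, which is minus the temperature times the change in entropy. A correction of +1.1 kcal/mol leads from 1.2 kcal/mol in electronic energy to 2.3 kcal/mol in free energy. By itself the entropy term is +1.8 kcal/mol: on one molecule's way to the saddle point, translation and nearly all rotation stay as they were. Four in five of 43 counted reactions of the class show a correction from +0.2 kcal/mol to +1.1 kcal/mol, median +0.7 kcal/mol; here it lies at the upper end of that range. Adding 0.7 kcal/mol to the electronic barrier of each of these reactions gave the one in free energy to within 0.5 kcal/mol in at least four cases in five: the margin to keep. For this reaction the sum is 1.9 kcal/mol, the computed barrier 2.3 kcal/mol: a gap of 0.4 kcal/mol, inside the margin.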